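Look at the two partners and read what sits where. In `CC[N+:9](=[CH2:8])[O-:7]` an ethyl group sits on N9, which carries a positive formal charge. N9 also holds O7, with a negative formal charge, and C8, a methylene end joined to N9 by a double bond. So the chain of three atoms C8, N9, O7 has a carbon at one end and an oxygen at the other. Now the other partner, `C[C:6]#[C:2]c1ccccn1`. Its triple bond runs between C6 and C2. C6 carries a methyl group; C2 carries a pyridine ring, bonded through the ring carbon next to the ring nitrogen.

Here is the step as drawn: `CC[N+:9](=[CH2:8])[O-:7].C[C:6]#[C:2]c1ccccn1>>CC[N:9]1[CH2:8][C:6](C)=[C:2](c2ccccn2)[O:7]1`. The step drawn here, read from left to right, is a 1,3-dipolar cycloaddition of a nitrone to an alkyne.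

Read the labels across the arrow. Two bonds form, C8-C6 and O7-C2, so the methylene end meets the carbon bearing the methyl group, and the oxygen meets the carbon bearing the pyridine ring. N9, C8, C6, C2 and O7 then make up a ring of five atoms, with the ethyl group still on N9. C8-N9 drops to a single bond. C6-C2, triple on the left, is drawn double on the right. The formal charges on N9 and O7 are gone from the product as drawn. That much you can read off with a pencil. The drawing leaves open where the transition state lies, how high it stands, and how the two new bonds change against each other, so let us walk the path from the reactant end.

For the numbers to come, unless something else is named, barriers are counted from the complex of the two partners and given in electronic energy, in the gas phase, at B3LYP-D3(BJ)/def2-SVP. The bond orders are of Wiberg's kind, in the IAO basis.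

Keep your eye on C8 and C6, and on O7 and C2: the point at 25% of the stretch of the path in which the bonds change has an electronic energy at B3LYP-D3(BJ)/def2-SVP in the gas phase of 13.1 kcal/mol above the complex of the two partners, with 2.25 Å for C8-C6 (bond order 0.24), 2.36 Å for O7-C2 (0.15).

Where does the transition state lie? The transition state is reached at 36% of the stretch of the path in which the bonds change. At the transition state the two forming bonds stand, on average, at 31% of their change in bond order; under 40% counts as early and over 60% as late, so it is early; the per cent of the stretch measures something else, the place on the way.

How high does the path stand there? Computed, the climb comes out as a 14.4 kcal/mol barrier at B3LYP-D3(BJ)/def2-SVP in the gas phase, in electronic energy, above the complex of the two partners, with an 18.7 kcal/mol barrier at ωB97M-V/def2-TZVP//B3LYP-D3(BJ)/def2-SVP in the gas phase, in electronic energy, above the complex of the two partners beside it.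

Which of the two new bonds has come further at that saddle point? At the transition state, C8-C6 is further along than O7-C2.

Do C8-C6 and O7-C2 change together or one after the other? Along the path C8-C6 changes before O7-C2. How far apart do they run? C8-C6 has made half of its change by 41% of the stretch of the path in which the bonds change, and O7-C2 has made half of its change by 64% of that stretch. Along the path the bonds change in one stage.

Turn back to C8-C6 and O7-C2: the point at 51% of the stretch of the path in which the bonds change has an electronic energy at B3LYP-D3(BJ)/def2-SVP in the gas phase of 9.7 kcal/mol above the complex of the two partners, with 1.81 Å for C8-C6 (bond order 0.69), 2.15 Å for O7-C2 (0.39). From the point at 51% of that stretch the energy has 49.3 kcal/mol yet to fall to the minimum at the product end of the path. The calculation gives the step a reaction energy of -39.6 kcal/mol at B3LYP-D3(BJ)/def2-SVP in the gas phase, in electronic energy, between the minima at the two ends of the path.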